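In `c1c(C(F)(F)F)ccc(c1)-c1cc[n:6]([CH3:9])c1.c1cccc2c1C([N:1](C2=O)[O:7])=O>>FC(F)(c1ccc(cc1)-c1c[n:6](cc1)[CH2:9])F.[OH:7][N:1]1C(c2ccccc2C1=O)=O`, you have two bonds to account for: C9-H9 breaks and H9-O7 forms. The reaction is a hydrogen atom transfer to the phthalimide N-oxyl radical. What sits on those atoms? C9 is a methyl carbon on N6, the nitrogen of a five-membered ring, and that ring carries a six-membered ring with a trifluoromethyl group. On the other side, O7 sits on N1, and N1 stands between two carbonyl groups in the phthalimide oxyl. That gives you two neighbouring bonds to watch as well, C9-N6 and N1-O7. Both are drawn as single bonds on each side of the arrow. Can the drawing tell you whether their lengths change? It cannot, and you need the computed structures for that.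

Take the reactant side. There you find C9-H9 at 1.09 Å in the path's first minimum, a C9-N6 distance of 1.45 Å at the start of the path and an N1-O7 distance of 1.25 Å at the start of the path.

Now the transition state. How long are the breaking and the forming bond in that structure? The optimised geometry has lengths of 1.20 Å for H9-O7 and 1.34 Å for C9-H9 at the saddle point. And what about the two neighbours? At the same saddle point you read a C9-N6 distance of 1.40 Å at the saddle point and an N1-O7 distance of 1.32 Å in the transition structure.

What does the product side look like? As drawn, C9 is a methylene carbon on N6, and O7 carries the former H9 as a hydroxyl group on N1. In the computed product you have H9-O7 of length 0.97 Å in the path's last minimum, a C9-N6 distance of 1.37 Å at the product end and an N1-O7 distance of 1.36 Å at the product end of the path.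

Energies come next, and here is the setting: gas-phase electronic energy, with barriers counted from the complex of the two partners. A neural network potential named OrbMol v2 supplied both geometries and energies. The potential imitates ωB97M-V with def2-TZVPD. Every electronic energy holds a correction from a small network trained on like steps at the potential's target DFT level. How high is the climb to the transition state? The computation shows a barrier of 25.5 kcal/mol. And where does the step finish? For that question you have a 15.1 kcal/mol reaction energy between the path's two minima, with the products still together as one complex. Just one starting conformer and arrangement of the partners was followed. Zero-point energy is left out of the electronic energies, and a hydrogen moves in this step.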